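`CC(C)/[CH:7]=[CH:9]/[CH2:5][B:4](C)C`

An isopropyl group sits on C7 of `CC(C)/[CH:7]=[CH:9]/[CH2:5][B:4](C)C`, and the one other substituent there, beside C9, is a hydrogen. C9 carries a single hydrogen and no carbon group of its own. C5 is a methylene carbon, joined to C9 and to boron. B4 carries two methyl groups, and these stay on it on both sides of the reaction. In the reactant, then, the double bond lies between C7 and C9, and boron stands one carbon away from it, on C5.

What happens to these atoms? The reaction as drawn is `CC(C)/[CH:7]=[CH:9]/[CH2:5][B:4](C)C>>CC(C)[C@H:7]([B:4](C)C)[CH:9]=[CH2:5]`. As drawn, from left to right, this step is a 1,3-borotropic shift of an allylboron compound.

Which bonds change, and between which atoms? One bond forms and one breaks, and both belong to boron: B4-C7 forms and B4-C5 breaks. Along the carbon chain, C5-C9 rises to a double bond and C9-C7 drops to a single bond. The three carbons C5, C9 and C7 stay joined in the same sequence, and boron is the atom that changes its place along them.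

What does the product look like at these atoms? In `CC(C)[C@H:7]([B:4](C)C)[CH:9]=[CH2:5]` the double bond lies between C9 and C5, at the end of the chain, and C5 is a methylene end. C7 is now a saturated carbon with four different substituents: boron, the isopropyl group, C9 and a hydrogen. It is a stereocentre, drawn with one configuration.

How do the two ends of the allyl unit differ? C5 bears no carbon group beyond C9. C7 bears the isopropyl group. In the reactant boron stands on the unbranched end, and in the product it stands on the end with the isopropyl group, so that group is now bonded to the carbon that holds B4. The branching carbon of the isopropyl group carries two methyl groups and a hydrogen, and all of these keep their bonds.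

What else is there on each side? Boron has three carbon neighbours in the reactant and three in the product. Each side is one neutral molecule, and the two molecules are isomers.

Counted from the minimum at the reactant end of the path, the energies are electronic, at B3LYP-D3(BJ)/def2-SVP in the gas phase; how far a bond has come is measured by the share made of its change in Wiberg bond order from end to end of the path. 14.5 kcal/mol up to the saddle point, +2.4 kcal/mol from end to end of the path. The saddle point has B4-C7 at 1.77 Å (bond order 0.63) and B4-C5 at 1.89 Å (bond order 0.54).

There the two forming and breaking bonds have come 56% of their way on the mean; in its class, 135 steps computed alike, the median is 54% and eight of ten lie between 49% and 59%: this step lies inside that span. Of these steps the half with a reaction energy of +4.5 kcal/mol or under has its saddle points at a median of 52%, the other half at 54%: 2 points apart, the less uphill half the less far along, but step by step the tie is weak (a correlation of +0.49 between reaction energy and progress; under +0.50): in this class the two halves do not part clearly; this step is of the less uphill half. Its class beside two others computed alike, in the order of their median reaction energies; each gives that median and the median of how far the bonds have come at the saddle points: 126 steps of the kind a 1,3-dipolar cycloaddition of an azomethine imine to an alkene: -37.4 kcal/mol, 31%; 450 steps of the kind a 1,3-dipolar cycloaddition of a sulfine (a thiocarbonyl oxide) to an alkene: -32.0 kcal/mol, 37%; this step's own class, 135 steps: +4.5 kcal/mol, 54%. Eight of ten or more of the steps of this step's class keep within 5 points of its median; allow for as much on a next step of the class. At the more reliable ωB97M-V/def2-TZVP the median reaction energy for the 1,3-dipolar cycloaddition of a sulfine to an alkene would be about -28 kcal/mol in place of -32.0 kcal/mol.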